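Bonds to make and break, read off `CC(C)[C:7](=[CH2:1])[CH2:6][O:9][S@:5](C)=O>>CC(C)[C:7]([CH2:1][S@@:5](C)(=O)=[O:9])=[CH2:6]`: C1-S5 has to form and C6-O9 has to break. As drawn, from left to right, this step is a [2,3] rearrangement of an allyl sulfinate to an allyl sulfone. The reactant is an open-chain molecule with a terminal alkene: C1 is a methylene end, double-bonded to C7. C7 also carries an isopropyl group and C6, a methylene carbon. C6 is singly bonded to O9, and O9 links on to S5. Besides O9, S5 bears a methyl group and a doubly bonded oxygen, and the drawing gives this sulfur a defined configuration. The new bond puts sulfur on the alkene terminus C1, and the carbon that held O9 gives up its oxygen. C1-C7 drops to a single bond, C7-C6 rises to a double bond, and O9-S5 rises to a double bond. In the product, S5 bears C1, the methyl group and two doubly bonded oxygens, and C6 is the new methylene end of the alkene. At the saddle point the reacting atoms C1, C7, C6, O9 and S5 form a ring of five atoms. On geometries from B3LYP-D3(BJ)/def2-SVP throughout: electronic energies in the gas phase, with barriers from the reactant at its lowest located minimum. The barrier of this step: 37.7 kcal/mol at M06-2X/def2-TZVP; 36.6 kcal/mol at ωB97M-V/def2-TZVP; the move, -1.1 kcal/mol. The class's own record, 38 steps computed alike: a median move of -1.4 kcal/mol, eight of ten from -1.8 kcal/mol to -1.1 kcal/mol: this step lies at the upper edge of that span. Add the class's median to a barrier at M06-2X/def2-TZVP: in eight of ten or more of these steps the sum lay within 0.4 kcal/mol of the barrier at ωB97M-V/def2-TZVP; on a next step of the class allow for as much. With nothing added this step's barriers at M06-2X/def2-TZVP and at ωB97M-V/def2-TZVP lie 1.1 kcal/mol apart; once the median is added the distance is 0.3 kcal/mol (the sum: 36.3 kcal/mol): within the allowance. The 38 steps counted include this step.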